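The groups on the reacting atoms can be read straight off the structures in `[CH2:4]=[O+:2][O-:6].CC(=O)N(C)[C:8](C)=[CH2:1]>>CC(=O)N(C)[C@@:8]1(C)[CH2:4][O:2][O:6][CH2:1]1`. As drawn, from left to right, this step is a 1,3-dipolar cycloaddition of a carbonyl oxide to an alkene. In the carbonyl oxide `[CH2:4]=[O+:2][O-:6]`, C4 is a methylene carbon: it bears two hydrogens and is double-bonded to O2. O2 carries the formal positive charge and is bonded to O6, and O6 carries the formal negative charge and has no other neighbour. The alkene `CC(=O)N(C)[C:8](C)=[CH2:1]` has two different ends. C1 is a methylene carbon with two hydrogens. C8 bears no hydrogen: it holds a methyl group and an amide nitrogen. That nitrogen carries a methyl group of its own and an acetyl group, whose carbonyl carbon is bonded directly to it. Among the three reacting carbons C1, C4 and C8, then, C8 is the one with substituents other than hydrogen, and the nitrogen and its acetyl group stand next to it.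

The labels show which atoms pair up. C4, the methylene carbon of the carbonyl oxide, is joined to C8, the substituted carbon of the alkene, and O6 is joined to C1, the methylene carbon of the alkene. Two bonds form, C4-C8 and O6-C1. In the same step C4-O2 drops to a single bond and C8-C1 drops to a single bond. The formal charges on O2 and O6 are absent from the drawn product.

The product `CC(=O)N(C)[C@@:8]1(C)[CH2:4][O:2][O:6][CH2:1]1` is a five-membered ring that runs from C8 to C4, O2, O6 and C1 and back to C8. O2 and O6 stay bonded to each other, which gives the ring two adjacent oxygens and three carbons. C4 now stands between C8 and O2, and C1 stands between C8 and O6; each still bears its two hydrogens. C8 has four neighbours in the product: C1, C4, its methyl group and the amide nitrogen. The acetyl group and the methyl groups on the nitrogen and on C8 stand in the product as they stand in the alkene.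

At B3LYP-D3(BJ)/def2-SVP in the gas phase: electronic energies, counted from the complex of the two partners; a bond's progress is the share made of its change in Wiberg bond order between the path's two ends. 5.5 kcal/mol is the barrier, -51.9 kcal/mol the reaction energy. The saddle point has C4-C8 at 2.38 Å (bond order 0.25) and O6-C1 at 2.24 Å (bond order 0.26). 26%: so far, on the mean, the two forming bonds have come at the saddle point; over 66 steps of the class, computed alike, the median is 21%, and the middle eight tenths run from 17% to 27%: this step lies at the upper edge of that span, within a point of its end. These steps split at their median reaction energy, -52.5 kcal/mol: the more downhill half has its saddle points at a median of 20%, the other half at 25%: in this class the bonds have come less far at the saddle points of the more downhill steps; this step is of the less downhill half. Taken class by class, 154 classes computed alike: the classes' saddle points lie at a median of 26% in the third with the most downhill median reaction energies (-108.0 kcal/mol to -35.0 kcal/mol), 39% in the middle third, 51% in the third at the uphill end (-10.0 kcal/mol to +38.3 kcal/mol); this step's class, at -52.5 kcal/mol, belongs to the first third; for related steps textbooks know this direction, the more downhill the earlier the saddle point, as the Hammond postulate. A next step of this step's class has 6 points to allow for around the class's median: eight of ten or more of its steps keep within that; less far the more downhill that next step is.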